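`N#[C:8][NH:5][CH2:6][NH2:2]`

A cyano group sits on N5 and a primary amino group on C6 in the reaction as drawn: `N#[C:8][NH:5][CH2:6][NH2:2]>>[NH:5]=[CH2:6].N#[C:8][NH2:2]`. In this step, as in every member of its class, a carbon-nitrogen bond forms, two carbon-nitrogen bonds break and a carbon-nitrogen single bond becomes a double bond; the members are steps that start from one molecule, all from a public data set and recomputed here. Membership goes by the changing bonds and by which of them share an atom, not by what else the molecule bears; the largest member has 10 non-hydrogen atoms. The reactant is an open chain of five non-hydrogen atoms, with no ring and no formal charge. C8 is the cyano carbon, triple-bonded to a terminal nitrogen that carries no label, and its remaining bond runs to N5. N5 is a secondary amine nitrogen with one hydrogen, placed between C8 and C6. C6 is a methylene carbon, and it holds two nitrogen atoms, N5 and N2. N2 ends the chain as an amino nitrogen with two hydrogens. The step takes one molecule to two. N5-C8 breaks and C6-N2 breaks, and the new bond N2-C8 forms. At the saddle point the reacting atoms C6, N5, C8 and N2 form a ring of four atoms. One product is methanimine, `[CH2:6]=[NH:5]`: C6-N5 rises to a double bond, and N5 now bears one hydrogen and C6 two. The other is cyanamide, `N#[C:8][NH2:2]`, in which C8 now bears N2 in place of N5. Barriers from the minimum at the reactant end of the path, in electronic energy, in the gas phase, on geometries optimised at B3LYP-D3(BJ)/def2-SVP. At B3LYP/def2-SVP this step's barrier is 73.0 kcal/mol, at B3LYP-D3(BJ)/def2-SVP 72.6 kcal/mol: a move by -0.4 kcal/mol. The 162 steps of its class computed alike show -0.7 kcal/mol in the median for that change, eight of ten between -1.6 kcal/mol and +0.2 kcal/mol: this step lies inside that span. The class's median move, -0.7 kcal/mol, is smaller than the allowance, so it is the allowance that counts; for a next step computed alike expect the barrier at B3LYP-D3(BJ)/def2-SVP within 0.9 kcal/mol of its barrier at B3LYP/def2-SVP plus the class's median: it held in eight of ten or more of these steps. This step's own barriers, 73.0 kcal/mol at B3LYP/def2-SVP and 72.6 kcal/mol at B3LYP-D3(BJ)/def2-SVP, differ by 0.4 kcal/mol; with the median added the sum reads 72.3 kcal/mol and misses by 0.3 kcal/mol: within the allowance. This step belongs to the 162 steps counted.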